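`C[N-:6][N+:5]#[C:4]c1cccc(Cl)c1.N#CC[N:1]=[CH2:9]`

Two new bonds have to be made in this step, C4-N1 and N6-C9, and for planning purposes I read the drawing atom by atom: `C[N-:6][N+:5]#[C:4]c1cccc(Cl)c1.N#CC[N:1]=[CH2:9]>>C[N:6]1[N:5]=[C:4](c2cccc(Cl)c2)[N:1](CC#N)[CH2:9]1`. As drawn, from left to right, this step is a 1,3-dipolar cycloaddition of a nitrile imine to an imine.

In the left-hand molecule, C4 carries the chlorophenyl ring and is drawn with a triple bond to N5. N5 is bonded to N6, and N6 carries the methyl group. The formal positive charge stands on N5 and the formal negative charge on N6. In the second molecule, N1 carries the cyanomethyl group and is drawn with a double bond to the methylene end, C9.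

On the right stands a neutral ring of five atoms: N6, N5, C4, N1 and C9. C4-N5 is drawn as a triple bond on the left and a double bond on the right. N1-C9 drops to a single bond. N6-N5 is drawn single on both sides. The chlorophenyl ring stays on C4, the cyanomethyl group stays on N1, and the methyl group stays on N6. C9 becomes the ring methylene between N1 and N6, and N5 stands between C4 and N6. The chlorine and the cyano group stand outside the new ring.

That much can be read from the drawing, and the energies have to come from the calculation. For the numbers, unless something else is named, an energy here is an electronic energy at B3LYP-D3(BJ)/def2-SVP in the gas phase and a barrier is counted from the complex of the two partners, and by bond order is meant the Wiberg bond order in the IAO basis. The path runs in one stage.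

Where does the transition state lie? 33% of the stretch of the path in which the bonds change lies before the transition state. And how far have the two forming bonds come there? The two forming bonds have made 22% of their change in bond order at the transition state, on average: by that measure (under 40% early, over 60% late) it is early; where it lies on the way, in per cent of the stretch, is another measure.

How high is the transition state? The calculation gives a barrier of 5.0 kcal/mol above the complex of the two partners, in electronic energy at B3LYP-D3(BJ)/def2-SVP in the gas phase. Beside it stands a barrier of 6.4 kcal/mol above the complex of the two partners, in electronic energy at ωB97M-V/def2-TZVP//B3LYP-D3(BJ)/def2-SVP in the gas phase.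

Further along the path, how do C4-N1 and N6-C9 stand? At 49% of the stretch of the path in which the bonds change, the electronic energy at B3LYP-D3(BJ)/def2-SVP in the gas phase is 1.9 kcal/mol above the complex of the two partners, with C4-N1 at 1.99 Å (bond order 0.48), N6-C9 at 2.15 Å (0.42).

And how do the same two bonds stand towards the close of that stretch? At 97% of that stretch the energy is -43.7 kcal/mol, with C4-N1 at 1.47 Å (bond order 0.99), N6-C9 at 1.53 Å (0.93).

From the point at 97% of that stretch the energy has 8.5 kcal/mol yet to fall to the minimum at the product end of the path. The step has a reaction energy that comes to -52.2 kcal/mol between the minima at the two ends of the path, in electronic energy at B3LYP-D3(BJ)/def2-SVP in the gas phase.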